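Groups on and next to the reacting atoms, as drawn: in `N#C[C:8]1=[C:3](C#N)[C@@H:2]2[CH2:11][CH2:10][C@H:4]1[CH:1]=[C:5]2c1ccc(F)cc1` the bridgehead carbons C2 and C4 carry one hydrogen each, their neighbours C3 and C8 carry one cyano group each, and C5, the other ring neighbour of C2, carries a para-fluorophenyl group; the other side of the arrow is `N#C[c:8]1[c:3](C#N)[cH:2][c:5](-c2ccc(F)cc2)[cH:1][cH:4]1` with `[CH2:11]=[CH2:10]`. As drawn, from left to right, this step is a retro-Diels-Alder loss of an alkene from a bicyclooctadiene to an arene.

Reactant, for my own reference: three two-carbon bridges span C2 and C4. One bridge is C3-C8, drawn double, with both cyano groups on it. The second is C1-C5, also drawn double, with one hydrogen on C1 and the aryl group on C5. The third is C10-C11, drawn single, two methylene carbons, with C11 bonded to C2 and C10 bonded to C4.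

Product side: two molecules. One is a benzene ring with two cyano groups on neighbouring carbons and a para-fluorophenyl group. In that ring C2 lies between C3 and C5, and C5 stands para to C8 and meta to C3. The other molecule is ethene, made of C10 and C11.

Two bonds break: C2-C11 and C4-C10. No pair of atoms that is unbonded in the reactant is bonded on the product side. C10-C11 rises to a double bond. C2-C3, C2-C5, C8-C4 and C4-C1 gain double-bond character. C3-C8 and C1-C5 end up as ring bonds of the arene. C2 and C4, each bonded to four atoms in the reactant, are each bonded to three in the arene.

The energies are electronic, in the gas phase; both levels are run on one set of geometries, from B3LYP-D3(BJ)/def2-SVP; a reaction energy is the difference between the separate, relaxed molecules of the two sides. The reaction energy of this step is 3.5 kcal/mol at M06-2X/def2-TZVP, 6.7 kcal/mol at ωB97M-V/def2-TZVP; that is a shift of +3.2 kcal/mol. Within the class, over 149 counted steps, the median shift is +3.3 kcal/mol and eight of ten fall between +2.9 kcal/mol and +3.8 kcal/mol; among those counted, this step lies inside that span. On a further step of the class, add 3.3 kcal/mol to the value at M06-2X/def2-TZVP, and the result estimates that step's reaction energy at ωB97M-V/def2-TZVP, with a margin of 0.5 kcal/mol, that span's farthest reach from its median; it is the shift's spread that the margin measures: how near either level comes to the true value is another matter. Worked on this step, 3.5 kcal/mol plus 3.3 kcal/mol makes 6.8 kcal/mol; the calculation at ωB97M-V/def2-TZVP has 6.7 kcal/mol; the difference, 0.1 kcal/mol, is inside the margin.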